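The question asks how high the barrier of this step is and what that number counts. In the reaction `ClC=[C:9]=[O:1].O=[C:2]=[CH:8]F>>O=[C:2]1[O:1]/[C:9](=C/Cl)[C@H:8]1F`, O1 and the chlorine-bearing carbon both sit on C9, while C8 carries fluorine and hydrogen and stands next to C2, which keeps its own oxygen. The step drawn here, read from left to right, is a [2+2] cycloaddition of two ketenes to a 4-alkylidene beta-lactone (the diketene type). Two bonds form: C8-C9 and C2-O1. C9-O1 and C8-C2 drop to single bonds. The product holds a four-membered ring, and the chlorine-bearing carbon stays outside that ring.

From the structures one would expect a barrier in the usual range for an uncatalysed ketene dimerization. The forecaster reasoned that distorting two linear cumulenes into a four-membered ring would cost energy, and it thought the lost delocalization would add to that cost. The forecaster argued that cumulated double bonds are high in energy, so the change to new bonds, an ester carbonyl and an exocyclic alkene should release energy. It expected the lactone ring to eat into that gain, and the halogen on the ring carbon should add a further cost. The forecaster concluded that the step would still run downhill.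

The level is ωB97M-V/def2-TZVP//B3LYP-D3(BJ)/def2-SVP in the gas phase and the energies are given in electronic energy, unless something else is named; a barrier is counted from the separated molecules. The calculation places the saddle point at a barrier of 11.4 kcal/mol in electronic energy above the separated molecules at ωB97M-V/def2-TZVP//B3LYP-D3(BJ)/def2-SVP in the gas phase. The blind forecast of 30.0 kcal/mol for the barrier in electronic energy above the separated molecules at ωB97M-V/def2-TZVP//B3LYP-D3(BJ)/def2-SVP in the gas phase was 18.6 kcal/mol too high.

The ladder of energy kinds begins with a barrier of 12.6 kcal/mol in electronic energy with zero-point energy above the separated molecules at ωB97M-V/def2-TZVP//B3LYP-D3(BJ)/def2-SVP in the gas phase. Next comes a barrier of 12.0 kcal/mol in enthalpy above the separated molecules at ωB97M-V/def2-TZVP//B3LYP-D3(BJ)/def2-SVP in the gas phase. The free energy of activation is the difference in free energy between the transition state and the starting point of the count. In those terms the climb comes to a barrier of 24.6 kcal/mol in free energy (harmonic, 1 atm) above the separated molecules at ωB97M-V/def2-TZVP//B3LYP-D3(BJ)/def2-SVP in the gas phase. Treating the soft vibrations another way gives a barrier of 25.1 kcal/mol in free energy (low modes after Grimme, 1 atm) above the separated molecules at ωB97M-V/def2-TZVP//B3LYP-D3(BJ)/def2-SVP in the gas phase. The standard state comes last, with a barrier of 22.7 kcal/mol in free energy (harmonic, 1 M) above the separated molecules at ωB97M-V/def2-TZVP//B3LYP-D3(BJ)/def2-SVP in the gas phase and, for the other vibrational treatment, a barrier of 23.2 kcal/mol in free energy (low modes after Grimme, 1 M) above the separated molecules at ωB97M-V/def2-TZVP//B3LYP-D3(BJ)/def2-SVP in the gas phase.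

A second start for the count comes next. From there the calculation arrives at a barrier of 14.0 kcal/mol in electronic energy above the complex of the two partners at ωB97M-V/def2-TZVP//B3LYP-D3(BJ)/def2-SVP in the gas phase. The same start carries a barrier of 18.7 kcal/mol in free energy (harmonic, 1 M) above the complex of the two partners at ωB97M-V/def2-TZVP//B3LYP-D3(BJ)/def2-SVP in the gas phase. Counted from the complex of the two partners the barrier in electronic energy at B3LYP-D3(BJ)/def2-SVP in the gas phase is 4.9 kcal/mol higher than counted from the separated molecules. One caution: in a basis of this size each partner borrows the other's basis functions once the two are close, which lowers the complex and the transition state by a few kcal/mol against the separated molecules (basis-set superposition).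

The step leads to the lactone, and the calculation finds a -41.2 kcal/mol reaction energy in electronic energy between the minima at the two ends of the path at ωB97M-V/def2-TZVP//B3LYP-D3(BJ)/def2-SVP in the gas phase. Beside it stands a -38.3 kcal/mol reaction energy in electronic energy between the minima at the two ends of the path at B3LYP-D3(BJ)/def2-SVP in the gas phase. Last comes a -43.8 kcal/mol reaction energy in electronic energy between the separate, relaxed molecules of the two sides at ωB97M-V/def2-TZVP//B3LYP-D3(BJ)/def2-SVP in the gas phase. The blind forecast of -18.0 kcal/mol for the reaction energy in electronic energy between the separate, relaxed molecules of the two sides at ωB97M-V/def2-TZVP//B3LYP-D3(BJ)/def2-SVP in the gas phase was 25.8 kcal/mol too high.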